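The step is drawn as `Cc1cc(C#N)c[c:2]([N:6]=[N+:5]=[N-:4])[n:8]1>>Cc1cc(C#N)c[c:2]2[n:6][n:5][n:4][n:8]12`. The ring nitrogen N8 has two neighbours: C2, which carries the azide chain N6, N5, N4, and a ring carbon that bears the methyl group. The cyano group stands on the ring carbon para to N8. N4 is the end of the chain, with the formal negative charge, and N5 carries the formal positive charge. The product shows a new N8-N4 bond, which closes a five-membered ring of C2, N6, N5, N4 and N8, fused to the six-membered ring. As drawn, from left to right, this step is an azide-tetrazole ring closure.

The forecaster reasoned that the new sigma bond would be offset by what the azide and the pyridine ring give up. It concluded that the open and closed forms would lie close in energy. It reasoned that the cyano group would weaken the lone pair on N8 and disfavour the closed form. The forecaster judged that the methyl group would offset this only in part. It assumed that the gas phase would offer no polar medium to favour the closed form. The forecaster therefore expected the closed form to lie slightly above the open azide. The forecaster thought that the geometry would help by holding the reacting atoms close. It expected the barrier to come from bending the azide and from the deactivated lone pair.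

For all that comes next, unless the sentence names something else, read every energy as electronic energy at ωB97M-V/def2-TZVP on geometries from B3LYP-D3(BJ)/def2-SVP in the gas phase and every barrier as measured from the reactant at its lowest located minimum. The saddle point of the closure stands at a 20.1 kcal/mol barrier above the reactant at its lowest located minimum, in electronic energy at ωB97M-V/def2-TZVP//B3LYP-D3(BJ)/def2-SVP in the gas phase. The blind forecast of 21.0 kcal/mol for the barrier in electronic energy above the reactant at its lowest located minimum at ωB97M-V/def2-TZVP//B3LYP-D3(BJ)/def2-SVP in the gas phase came out 0.9 kcal/mol too high, which counts as a hit.

The next kind of energy places the same saddle point at a 19.7 kcal/mol barrier above the reactant at its lowest located minimum, in electronic energy with zero-point energy at ωB97M-V/def2-TZVP//B3LYP-D3(BJ)/def2-SVP in the gas phase. One rung on, the closure shows a 19.0 kcal/mol barrier above the reactant at its lowest located minimum, in enthalpy at ωB97M-V/def2-TZVP//B3LYP-D3(BJ)/def2-SVP in the gas phase.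

The free energy of activation is the gap in free energy between the reactant and the saddle point, with the vibrational, rotational and translational terms of both counted at a chosen temperature and standard state. A first value for this closure is a 20.7 kcal/mol barrier above the reactant at its lowest located minimum, in free energy (harmonic, 1 atm) at ωB97M-V/def2-TZVP//B3LYP-D3(BJ)/def2-SVP in the gas phase. Going from electronic energy to free energy (harmonic, 1 atm) at B3LYP-D3(BJ)/def2-SVP in the gas phase moves the barrier, counted from the reactant at its lowest located minimum, by 0.6 kcal/mol: the two values count as about the same. A separate treatment of the soft vibrations gives a 20.4 kcal/mol barrier above the reactant at its lowest located minimum, in free energy (low modes after Grimme, 1 atm) at ωB97M-V/def2-TZVP//B3LYP-D3(BJ)/def2-SVP in the gas phase. The other standard state comes with a 20.7 kcal/mol barrier above the reactant at its lowest located minimum, in free energy (harmonic, 1 M) at ωB97M-V/def2-TZVP//B3LYP-D3(BJ)/def2-SVP in the gas phase and a 20.4 kcal/mol barrier above the reactant at its lowest located minimum, in free energy (low modes after Grimme, 1 M) at ωB97M-V/def2-TZVP//B3LYP-D3(BJ)/def2-SVP in the gas phase.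

The path ends in the closed form. The step has a -4.8 kcal/mol reaction energy between the minima at the two ends of the path, in electronic energy at ωB97M-V/def2-TZVP//B3LYP-D3(BJ)/def2-SVP in the gas phase. The geometry method gives a 0.2 kcal/mol reaction energy between the minima at the two ends of the path, in electronic energy at B3LYP-D3(BJ)/def2-SVP in the gas phase. Reactant and product show a -4.8 kcal/mol reaction energy between the reactant and the product, each at its lowest located minimum, in electronic energy at ωB97M-V/def2-TZVP//B3LYP-D3(BJ)/def2-SVP in the gas phase. The blind forecast of 1.0 kcal/mol for the reaction energy in electronic energy between the reactant and the product, each at its lowest located minimum at ωB97M-V/def2-TZVP//B3LYP-D3(BJ)/def2-SVP in the gas phase came out 5.8 kcal/mol too high.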